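Trust only the drawing to begin with, and look at what sits on the reacting atoms: `C/[N+:6]([O-:8])=[CH:4]/c1ccc(F)cc1.FC(F)(F)OC[C:3]#[CH:9]>>C[N:6]1[O:8][CH:9]=[C:3](COC(F)(F)F)[C@@H:4]1c1ccc(F)cc1`. N6 carries a methyl group and the formal positive charge, O8 carries the formal negative charge, and a double bond joins N6 to C4. C4 bears one hydrogen and a fluorophenyl ring, with the fluorine para to C4. In the other molecule C3 and C9 share a triple bond. C9 is the terminal carbon and holds one hydrogen; C3 holds a methylene group, whose oxygen carries a trifluoromethyl group.

The step drawn here, read from left to right, is a 1,3-dipolar cycloaddition of a nitrone to an alkyne.

Compare the two sides. Two bonds form, C4-C3 and O8-C9, and the product holds a five-membered ring of C4, N6, O8, C9 and C3. C4-N6 drops to a single bond. C3-C9 is triple on the left of the arrow and double on the right. C3 keeps the methylene group, C9 keeps its hydrogen, and C4 keeps the fluorophenyl ring.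

That much is bookkeeping. The path itself needs numbers, and numbers need terms. Unless something else is named, an energy here is an electronic energy at B3LYP-D3(BJ)/def2-SVP in the gas phase and a barrier is counted from the complex of the two partners. The bond orders are of Wiberg's kind, in the IAO basis.

Take the pairs C4, C3 and O8, C9, the atoms of the two new bonds. In the calculation, the point at 3% of the stretch of the path in which the bonds change has an electronic energy at B3LYP-D3(BJ)/def2-SVP in the gas phase of 7.6 kcal/mol above the complex of the two partners, with 2.70 Å for C4-C3 (bond order 0.05), 2.40 Å for O8-C9 (0.09).

Where is the transition state? 42% of the stretch of the path in which the bonds change lies before the transition state. How far have the two forming bonds moved at that spot? At the transition state the two forming bonds stand, on average, at 33% of their change in bond order; under 40% counts as early and over 60% as late, so it is early; the per cent of the stretch measures something else, the place on the way. And how high is it? The calculation gives a barrier of 16.9 kcal/mol at B3LYP-D3(BJ)/def2-SVP in the gas phase, in electronic energy, above the complex of the two partners. Beside it stands a barrier of 19.1 kcal/mol at ωB97M-V/def2-TZVP//B3LYP-D3(BJ)/def2-SVP in the gas phase, in electronic energy, above the complex of the two partners.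

Does C4-C3 run ahead of O8-C9, or the reverse? Along the path O8-C9 and C4-C3 change together. Is either of them further on at the transition state? O8-C9 and C4-C3 are about equally far along at the transition state. At which place does each one reach the midpoint of its change? C4-C3 reaches half of its change at 55% of the stretch of the path in which the bonds change, and O8-C9 reaches half of its change at 54% of that stretch. Along the path the bonds change in one stage.

Look again at C4-C3 and O8-C9: the point at 75% of the stretch of the path in which the bonds change has an electronic energy at B3LYP-D3(BJ)/def2-SVP in the gas phase of 3.7 kcal/mol below the complex of the two partners, with 1.85 Å for C4-C3 (bond order 0.75), 1.62 Å for O8-C9 (0.83).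

From the point at 75% of that stretch the energy has 34.8 kcal/mol yet to fall to the minimum at the product end of the path. The step has a reaction energy of -38.5 kcal/mol at B3LYP-D3(BJ)/def2-SVP in the gas phase, in electronic energy, between the minima at the two ends of the path.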